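Notes to self, one step, as drawn: `C1COC([C:8]#[N+:7][S-:1])O1.CC(C)(C)[C:3]#[CH:6]>>CC(C)(C)[c:3]1[c:8](C2OCCO2)[n:7][s:1][cH:6]1`.

The forecaster thought at once of the ring that closes and of the large driving force it should bring. The forecaster reasoned that a strongly exothermic step should have an early transition state, with both forming bonds still long.

As drawn, from left to right, this step is a 1,3-dipolar cycloaddition of a nitrile sulfide to an alkyne.

Partner A is `[S-:1][N+:7]#[C:8]C1OCCO1`, which bears S1, N7 and C8, and partner B is `[CH:6]#[C:3]C(C)(C)C`, which bears C3 and C6.

Now the plain reading of the drawing. Partner A has a positive N7 and a negative S1 in the formal charges, with C8 at the far end of the chain. C8 carries the ring with two oxygens. Partner B has C3 with the tert-butyl group and C6 with the terminal hydrogen. Each partner has a triple bond as drawn, C8-N7 and C3-C6. Two bonds form, C8-C3 and S1-C6. The product as drawn holds a new five-membered ring with sulfur and nitrogen in it.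

Back to the forecaster, who had these structures and no numbers. The forecaster reasoned that partner A would bend easily and that its distortion cost would be small. It concluded that this would keep the barrier down, counted from the weakly bound complex. The forecaster judged that the C8-C3 contact would stay comparatively long, with the tert-butyl group and the ring on C8 meeting there. Because sulfur is a large atom with long covalent bonds, S1-C6 was expected to stand at the greater distance of the two.

Now the calculation, beginning with the geometry of the saddle point. It comes with a single imaginary frequency of 326i cm-1, and the path runs in one stage.

The optimised structure has a C8-C3 distance of 2.40 Å at the transition state. The forecast of 2.30 Å for C8-C3 is 0.10 Å shorter than the calculated value and counts as a hit.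

The sulfur contact comes in with an S1-C6 distance of 2.67 Å. The forecast of 2.45 Å for S1-C6 is 0.22 Å shorter than the calculated value.

For scale, the path ends with a C8-C3 distance of 1.45 Å at the product end of the path and an S1-C6 distance of 1.72 Å.

Distances alone leave open how far each bond has come, and for that I need the electronic picture. Bond orders are Wiberg bond orders in the IAO basis and charges are IAO charges, at B3LYP-D3(BJ)/def2-SVP. The saddle point has a C8-C3 bond order of 0.23 at the transition state and an S1-C6 bond order of 0.25. The triple bonds of the drawing stand at a C8-N7 bond order of 2.18 and a C3-C6 bond order of 2.61. As for progress, C8-C3 has covered 19% of the way to its product bond order, and S1-C6 has covered 20% of the way to its product bond order. Taking the pair as one, the two forming bonds have made 20% of their change in bond order on average. The blind forecast that the transition state would be early holds: the transition state is early.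

How do the two contacts compare? S1-C6 and C8-C3 are about equally far along at the transition state, and the structure has a synchronicity of 0.97 at the transition state. The motion along the path splits differently: C8-C3 makes up 65% of the stretching of the two forming bonds in the imaginary mode, and S1-C6 makes up 35% of the stretching of the two forming bonds in the imaginary mode.

S1 is the atom to watch in the charges. The path opens with S1 with a charge of -0.09 e at the reactant end of the path, and the saddle point has S1 with a charge of 0.06 e at the transition state. Its partner atom goes from C6 with a charge of -0.25 e at the reactant end of the path to C6 with a charge of -0.23 e at the transition state.

Energies come next, and they need their convention stated once. What follows is electronic energy at ωB97M-V/def2-TZVP on geometries from B3LYP-D3(BJ)/def2-SVP in the gas phase wherever nothing else is named, with each barrier counted from the complex of the two partners.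

The two ends of the step are separated by a reaction energy in electronic energy between the minima at the two ends of the path at ωB97M-V/def2-TZVP//B3LYP-D3(BJ)/def2-SVP in the gas phase that comes to -81.2 kcal/mol.

How much does it cost to bring the partners into the shape of the saddle point? The electronic distortion energy of partner B at B3LYP-D3(BJ)/def2-SVP in the gas phase, 11.0 kcal/mol, is smaller than that of partner A, 12.5 kcal/mol. On the way up, the partners also feel each other, with an electronic interaction energy of -15.2 kcal/mol between the two distorted partners at the transition state at B3LYP-D3(BJ)/def2-SVP in the gas phase. The balance over the separated molecules comes out as an 8.3 kcal/mol barrier in electronic energy above the separated molecules at B3LYP-D3(BJ)/def2-SVP in the gas phase.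

Now the climb from the complex, which is the one I want to keep in memory for this step: the calculation puts it at a 19.2 kcal/mol barrier in electronic energy above the complex of the two partners at ωB97M-V/def2-TZVP//B3LYP-D3(BJ)/def2-SVP in the gas phase. The blind forecast of 12.0 kcal/mol for the barrier in electronic energy above the complex of the two partners at ωB97M-V/def2-TZVP//B3LYP-D3(BJ)/def2-SVP in the gas phase lies 7.2 kcal/mol under the calculated value.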